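Student: When hydrogen is added to this amino-substituted imine and a methyl group then shifts to the amine nitrogen, what changes in each step, and how high are the barriers?

Tutor: Look at Ha-Hb, the one bond of the hydrogen molecule `[H][H]`: the opening step breaks it. Its partner is `[H]/N=C(/C)C(=C)N(C)C`, which reads `[H]/[N:4]=[C:5](\[C:2](=[CH2:7])[N:1](C)C)[CH3:10]` with labels. Read the row of four atoms in it. N4 is doubly bonded to C5, C5 is singly bonded to C2, and C2 is doubly bonded to the methylene carbon C7. C5 also carries the methyl carbon C10, and C2 carries the dimethylamino nitrogen N1. The two ends of that row are N4 and C7, and each of them has room for one hydrogen atom. Which bonds change, then? In step 1 C7-Hb and N4-Ha form and Ha-Hb breaks.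

The product is `C/C(N)=C(/C)N(C)C`, with labels `C[N:1](C)/[C:2]([CH3:7])=[C:5](/[NH2:4])[CH3:10]`. Read off it what has changed. C7 is now a methyl carbon, and N4 is an amino nitrogen with two hydrogens. The double bonds have changed place too. In this step C5-N4 drops to a single bond, C7-C2 drops to a single bond, and C2-C5 rises to a double bond. The product is one open-chain molecule, with one amine nitrogen on each carbon of its one double bond.

Now the picture in the middle. At the saddle point the reacting atoms Hb, Ha, N4, C5, C2 and C7 form a ring of six atoms. How far apart are the pairs whose bonds change? The optimised structure has lengths of 1.59 Å for C7-Hb and 1.51 Å for N4-Ha and 0.94 Å for Ha-Hb at the saddle point of step 1. A word on terms: by bond order is meant the Wiberg bond order in the IAO basis, by charge the IAO charge, at B3LYP-D3(BJ)/def2-SVP on the data set's geometries. How much bond is there between each of these pairs? The calculation finds C7-Hb with a bond order of 0.38 at the saddle point of step 1, N4-Ha with a bond order of 0.36 and Ha-Hb with a bond order of 0.53. The three bonds of the four-atom row show C5-N4 with a bond order of 1.45, C2-C5 with a bond order of 1.36 and C7-C2 with a bond order of 1.40.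

How high does this saddle point stand? The energies are electronic energies, without zero-point or thermal corrections; the level is B3LYP-D3/TZVP, the medium the gas phase; a barrier counts from the side before its step, each molecule optimised on its own. From the RGD1 data set come the energies, at B3LYP-D3/TZVP; from us the bond orders and charges, at B3LYP-D3(BJ)/def2-SVP on its geometries; the set tied each saddle point to its reaction by a trained classifier and reports no path followed from any of them at a DFT level. The data set lists step 2 in the opposite direction: there the side told here as the reactant is listed as the product, and the barrier told here is counted from the data set's own energies of the saddle point and of that side. For the hydrogen addition the computed result is a barrier of 43.6 kcal/mol for step 1. It comes with a reaction energy of -26.6 kcal/mol for step 1.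

An atom keeps its label through the whole chain. Among like atoms of a molecule, which one carries a label on is our convention, no finding.

Now the second step, which has `[CH3:10]/[C:5]([NH2:4])=[C:2](/[CH3:7])[N:1](C)C` alone as its reactant. In it C10 is the methyl carbon on C5. N1 sits on the neighbouring carbon C2 and carries two methyl groups of its own. What changes here? In step 2 C10-N1 forms and C10-C5 breaks.

The product is `C/C(=[C-]\N)[N+](C)(C)C`, with labels `C[N+:1](C)(/[C:2]([CH3:7])=[C-:5]/[NH2:4])[CH3:10]`. N1 has four carbon neighbours in it, three of them methyl groups, and it bears a formal positive charge. C5 has only C2 and N4 as neighbours, and it bears a formal negative charge. Between C2 and C5 both drawings show a double bond. No atom has come in or left the molecule, so reactant and product are isomers, and the product as a whole is neutral.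

How far is C10 from each of its two partners at the saddle point? In that picture the calculation has lengths of 2.35 Å for C10-C5 and 2.04 Å for C10-N1 at the saddle point of step 2. The bond orders come out as C10-C5 with a bond order of 0.46 and C10-N1 with a bond order of 0.44. The methyl shift has a barrier of 96.3 kcal/mol for step 2. Its energy balance is a reaction energy of 65.9 kcal/mol for step 2, and the way back meets a reverse barrier of 30.4 kcal/mol for step 2.

From the first structure to the last, by the labels: C7-Hb, N4-Ha and C10-N1 are there at the end and were not at the start; Ha-Hb and C10-C5 were there at the start and are not at the end.

The numbers do not say that a molecule would take this road: the data set holds each step as an entry of its own, and the joining is ours: one entry's product is the next entry's reactant, and its energies in the two entries agree within 0.05 kcal/mol.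

With that said, the two steps can be set on one scale. On that scale stands the product of step 1 lying 26.6 kcal/mol below the starting molecules. As to the two saddle points on either side of that product: the way on from the product of step 1, 96.3 kcal/mol to get over step 2's saddle point, is higher than the way back, 70.2 kcal/mol to get over step 1's. As to the summit of the profile: no point of this chain lies higher than the saddle point of step 2, 69.7 kcal/mol above the starting molecules. As to the final side: the end of this chain lies 39.3 kcal/mol above the starting molecules. As to the two barriers side by side: judged by electronic energy, step 2 is the slowest step of this chain: its barrier, 96.3 kcal/mol, is the largest, and it is also the largest rise to any later saddle point. And as to how the summit's height is made up: the saddle point of step 2 lies 69.7 kcal/mol above the starting molecules: the product of step 1 lies 26.6 kcal/mol below the starting molecules, and step 2's barrier of 96.3 kcal/mol comes on top of that.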